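How high is the barrier in `c1(ccc(cc1C(F)(F)F)Nc1nc2cc(Oc3nc[n:1]c4c3cnn4C(C)C)ccc2n1C)Cl.[CH3:2][Cl:6]>>c12ccc(Oc3nc[n+:1](c4n(ncc34)C(C)C)[CH3:2])cc1nc(n2C)Nc1cc(c(Cl)cc1)C(F)(F)F.[Cl-:6]`, and how long are the two changing bonds at the transition state?

The forecaster pictured N1 attacking the methyl carbon C2 from behind while chloride left along the same line. The change drawn is an SN2 attack on an alkyl halide by the ring nitrogen of a pyridine-type ring. Two bonds change: N1-C2 forms and C2-Cl6 breaks. On the right of the arrow, N1 carries a formal positive charge and bears the methyl group, and chloride stands alone.

Now let us follow the forecaster's estimate of the barrier. The forecaster reasoned that two neutral molecules parting into a cation and an anion would make the step costly. It also expected a late transition state. The forecaster judged N1 a weak nucleophile, and it reasoned that the second ring nitrogen and the fused pyrazole would reduce its basicity. The aryloxy substituent should add a further inductive pull. The forecaster expected another penalty from the isopropyl group projecting towards the incoming methyl group. The large framework should spread the positive charge and work against those effects. The forecaster assumed an ordinary pyridine with chloromethane as its yardstick, and it judged these effects to raise and lower that figure in turn. For the geometry, the forecaster reasoned that a late transition state would stretch C2-Cl6 well beyond its normal length, while N1-C2 should remain longer than the final bond.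

Now for the calculation itself. A neural network potential named OrbMol v2 produced the coordinates and energies. For the energies, gas-phase electronic energy is meant, counted from the separate molecules, except where stated. The step has a barrier of 35.6 kcal/mol. The blind forecast of 31.0 kcal/mol for the barrier lay 4.6 kcal/mol too low. A single starting conformer stands behind the barrier.

Next, let us look at the saddle point. Its three reacting atoms show an angle N1-C2-Cl6 of 178° in the transition structure. GFN2-xTB provided the Wiberg bond orders and the charges. The substrate has given up charge at the transition state, and the chloromethane has taken up charge at the saddle point. The two changing bonds show a bond order of 0.44 for N1-C2 at the saddle point and a bond order of 0.47 for C2-Cl6.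

Now take the forming bond. The computed saddle point shows N1-C2 at 1.88 Å in the transition structure. The forecast of 1.92 Å for N1-C2 came out 0.04 Å too long. The product shows N1-C2 of length 1.46 Å at the product end.

The next bond to ask about is the one that breaks. The reactant chloromethane has a C2-Cl6 distance of 1.79 Å in the path's first minimum. The saddle point has a C2-Cl6 distance of 2.37 Å in the transition state. The forecast of 2.39 Å for C2-Cl6 came out 0.02 Å too long. The potential approximates ωB97M-V in def2-TZVPD.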